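The forecaster could see the drawn structures and the list of bonds that break, and nothing of the calculation: no energy, no length, no charge. The step as drawn is `COC(=O)[C:7]1=[CH:4][C@@H:3]2C[C@H](CC#N)[C@H:8]1[O:5][C:2]2=O>>COC(=O)[C:7]1=[CH:8][C@@H](CC#N)C[CH:3]=[CH:4]1.O=[C:2]=[O:5]`. As drawn, from left to right, this step is a retro-Diels-Alder loss of carbon dioxide from the bicyclic adduct of a 2-pyrone and an alkene.

What can anyone read off that drawing? The left-hand molecule is built on a six-membered carbon ring that carries an ester group and a cyanomethyl group. The ester group stands on C7, and C7 is doubly bonded to C4. A lactone bridge spans the ring: C8 holds O5, O5 is joined to C2, and C2 is joined to C3 and keeps its carbonyl oxygen. On the right stand a ring with two double bonds and a molecule of carbon dioxide. So C3-C2 and C8-O5 must break. C3-C4 and C7-C8 rise to double bonds, C4-C7 drops to a single bond, and O5-C2 rises to a double bond. The drawing leaves the rest open: how high the climb is, how long the two breaking bonds are at the saddle point, and where on the path that saddle point lies.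

The forecaster judged the two breaking bonds to be unequal. It reasoned that the carbon-oxygen bond to C8 was weaker and more polar than the carbon-carbon bond to C3. It mistakenly expected electron density left on C8 to spread into the forming double bond between C7 and C8 and on into the ester carbonyl; polar cleavage would leave C8 electron-poor, and a charge there can spread to C4 but not into the ester on C7. The forecaster concluded that C8-O5 would be the longer of the two at the transition state. For the height of the climb, the forecaster reasoned that two sigma bonds had to stretch before the new pi bonds and the double bonds of carbon dioxide could develop. In the forecaster's view, conjugation with the ester and a downhill reaction should lower that barrier moderately. The forecaster pictured bonds already elongated at the saddle point and fragments still interacting strongly. It concluded from this and from the downhill reaction that the transition state would be central.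

What has to be settled before any of this can be tested? A common footing for the energies, to begin with: unless something else is named, an energy here is an electronic energy at ωB97M-V/def2-TZVP on geometries from B3LYP-D3(BJ)/def2-SVP in the gas phase, and a barrier is counted from the reactant at its lowest located minimum. The two ends of the step have to be compared, and the calculation finds a -2.6 kcal/mol reaction energy in electronic energy between the separate, relaxed molecules of the two sides at ωB97M-V/def2-TZVP//B3LYP-D3(BJ)/def2-SVP in the gas phase. How high is the climb between them, and how firm is any single figure for it? Could the surrounding medium alone move the answer? Going from the gas phase to the SMD (solvation model based on density) continuum model of acetonitrile at B3LYP-D3(BJ)/def2-SVP, in electronic energy, moves the barrier, counted from the reactant at its lowest located minimum, by 0.4 kcal/mol, which counts as about the same. Going from the gas phase to the SMD (solvation model based on density) continuum model of toluene at B3LYP-D3(BJ)/def2-SVP, in electronic energy, moves the barrier, counted from the reactant at its lowest located minimum, by 0.3 kcal/mol, which counts as about the same. Does the answer hang on the choice of functional and basis set? The barrier in electronic energy above the reactant at its lowest located minimum in the gas phase, always with the saddle point and the minima on both sides as optimised at B3LYP-D3(BJ)/def2-SVP, comes to 34.1 kcal/mol at B3LYP-D3(BJ)/def2-SVP, 30.4 kcal/mol at B3LYP-D3(BJ)/def2-TZVP, 39.1 kcal/mol at PBE0-D3(BJ)/def2-SVP, 41.1 kcal/mol at ωB97X-D/def2-SVP and 39.8 kcal/mol at ωB97M-V/def2-TZVP. On the barrier itself, the blind forecast of 33.0 kcal/mol for the barrier in electronic energy above the reactant at its lowest located minimum at ωB97M-V/def2-TZVP//B3LYP-D3(BJ)/def2-SVP in the gas phase lies 6.8 kcal/mol under the calculated value.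

Next come the lengths, one bond at a time, since a single figure for the pair would hide what each bond does. Take C3-C2: the optimised structures have C3-C2 at 1.53 Å at the reactant end of the path and C3-C2 at 1.84 Å at the transition state. The forecast of 2.12 Å for C3-C2 is 0.28 Å longer than the calculated value. Take C8-O5 in the same way: the optimised structures have C8-O5 at 1.45 Å at the reactant end of the path and C8-O5 at 2.12 Å at the transition state. The forecast of 2.25 Å for C8-O5 is 0.13 Å longer than the calculated value and counts as a hit.

A length still leaves a question open: how much bonding remains at the saddle point? Bond orders are Wiberg bond orders in the IAO basis and charges are IAO charges, at B3LYP-D3(BJ)/def2-SVP. The bond order of C3-C2 at the transition state, 0.54, is larger than that of C8-O5, 0.29. And the bonds of the ring, which the drawing changes as well? The saddle point has a C3-C4 bond order of 1.32 at the transition state, a C7-C8 bond order of 1.39 and a C4-C7 bond order of 1.36. In the departing fragment the calculation has an O5-C2 bond order of 1.51. What happens to the charges on the two atoms of the bridge? The calculation has O5 with a charge of -0.34 e at the reactant end of the path and O5 with a charge of -0.42 e at the transition state. Its carbonyl partner appears as C2 with a charge of 0.51 e at the reactant end of the path and C2 with a charge of 0.54 e at the transition state.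

One thing remains to be known: how the changes are spread along the path. Along the path the bonds change in one stage, and along the path C3-C2 lags behind C8-O5. C3-C2 stands at 42% of its change in bond order at the transition state, and C8-O5 stands at 68% of its change in bond order. The two breaking bonds have made 55% of their change in bond order on average. As for the look of the saddle point, the blind forecast that the transition state would be central holds: the saddle point is central.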